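On the whiteboard we have `NC(N)(C[CH2:1]O)[C:3](O)=[O:8]>>NC1(N)C[CH:1](O)[C:3]1(O)[OH:8]` and `C=[C:9]=[CH:6][C:2](=O)[C:5](C)(C)C>>C=[C:9]([CH:6]=[C:2]=O)[C:5](C)(C)C`. Which of the two has the higher barrier, the closure of this diamino acid to a cyclobutane or the shift of the tert-butyl group that turns this allenyl ketone into a ketene, and how does the gap between them change on the way from electronic energy to free energy?

Let us take the first reaction slowly, atom by atom, and read only what is drawn. The starting molecule is a small open-chain acid. Its central carbon carries two amino groups, a carboxyl group and a two-carbon arm that ends in a hydroxyl group. The carboxyl carbon is C3; O8 is the oxygen doubly bonded to it, and the other oxygen on C3 is a hydroxyl oxygen. The arm consists of a methylene group and C1; C1 bears a hydroxyl group and two hydrogens, and one of those hydrogens is H1. No atom carries a formal charge.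

Now we mark what changes. Two bonds form, C1-C3 and O8-H1, and one breaks, C1-H1. In the same step C3-O8 drops to a single bond. We can trace the hydrogen with a finger: H1 starts on C1 and ends on O8, and O8 is then a hydroxyl oxygen. At the saddle point the reacting atoms C1, C3, O8 and H1 form a ring of four atoms.

What stands at the end is a ring that was not there at the start. The product is a cyclobutane, and its ring has four carbons: the carbon with the two amino groups, the methylene carbon, C1 and C3. C3 now carries two hydroxyl groups on one carbon, and C1 carries one hydroxyl group and one hydrogen. The acid group is gone, and so is the open arm. The two amino groups stay where they were, on a carbon that is now a ring member, and no bond of theirs appears among the changes. Counting bonds to hydrogen off the drawing, we find ten in the reactant, four on nitrogen, four on carbon and two on oxygen. The product also has ten, with one carbon-hydrogen bond gone and one oxygen-hydrogen bond new.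

Now the second reaction. The starting molecule is an allenyl ketone with no ring in it. From one end the chain runs from a terminal methylene group to C9, the central carbon of the allene, and on to C6, which bears one hydrogen. C6 is bonded to the carbonyl carbon C2. C2 also bears the tert-butyl group through C5, the carbon that carries its three methyl groups. The oxygen on C2 has no label: it stays doubly bonded to C2 on both sides of the arrow.

Here one bond forms, C5-C9, and one breaks, C5-C2. C2-C6 rises to a double bond, and C6-C9 drops to a single bond. The whole tert-butyl group travels from C2 to C9, two bonds along the chain. At the saddle point the reacting atoms C5, C2, C6 and C9 form a ring of four atoms.

The product is a ketene: C6, C2 and the oxygen now make a cumulated run, with C2 in the middle. C9 keeps its double bond to the methylene group, and it now bears the tert-butyl group as well. The allene and the ketone are both gone, and the product stays an open chain with no ring. Bonds to hydrogen are twelve on either side of the arrow: nine in the methyl groups, two on the methylene group and one on C6.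

Now we set the two drawings against each other. Each has nine heavy atoms, and in each a new carbon-carbon bond appears. Much differs as well. The first reaction builds a ring, and the second reaction moves a carbon group along an open chain. The first reaction carries two amino groups and three oxygens, the second reaction a single oxygen. The first reaction ends with a carbonyl group gone, and the second reaction keeps its carbon-oxygen double bond. What travels in the first reaction is one hydrogen; what travels in the second reaction is a group of four carbons. Side by side, one or more of the bonds that form or break in the first reaction end at a hydrogen atom, in the second reaction none does; both start from one molecule and end as one; the two are paired because their electronic barriers lie within 5.0 kcal/mol, their heavy atoms within three, they share no molecule and are not of one class.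

All barriers here stand at ωB97M-V/def2-TZVP on geometries from B3LYP-D3(BJ)/def2-SVP in the gas phase; each barrier is counted from the minimum at the reactant end of the path. A frequency calculation at B3LYP-D3(BJ)/def2-SVP gives the zero-point and thermal terms; the temperature is 298.15 K.

The first reaction's barrier in kcal/mol: electronic energy 88.9; with zero-point energy 84.6; enthalpy 84.2; free energy (harmonic, 1 atm) 84.8; free energy (low modes after Grimme, 1 M) 85.0. For the second reaction, in kcal/mol: 85.9 in electronic energy, 83.4 with zero-point energy, 83.4 as an enthalpy, 83.1 as a free energy (harmonic, 1 atm), 83.4 as a free energy (low modes after Grimme, 1 M).

A move of the standard state from 1 atm to 1 M changes neither free-energy barrier: one species goes in and one saddle point comes out in each reaction. Apart from the standard state, the last step moves the first reaction's barrier by +0.2 and the second's by +0.3 kcal/mol: the low modes' treatment after Grimme.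

In electronic energy the first reaction's barrier is the higher by 3.0 kcal/mol, in free energy (low modes after Grimme, 1 M) by 1.6 kcal/mol: the gap has shrunk by 1.4 kcal/mol. Zero-point energy gives -1.8, the step to enthalpy -0.4, the step to free energy +0.9 and the last step -0.1 kcal/mol to the first reaction's barrier less the second's: in sum -1.4 kcal/mol, from +3.0 kcal/mol in electronic energy to +1.6 kcal/mol in free energy (low modes after Grimme, 1 M); a plus raises the first reaction's barrier against the second's. No other step moves the gap as far as zero-point energy does; among pairs of this kind (a hydrogen at the changing bonds in one reaction alone; both from one molecule to one) drawn as this one is, computed alike, in which one step leads at all, it is that step in 74 of every 100; zero-point energy and the step to free energy pull against each other. Adding zero-point energy moves the first reaction's barrier by -4.3 and the second reaction's by -2.5 kcal/mol: the first reaction's step is the lower by 1.8 kcal/mol.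

Back on the whiteboard, C1-H1 sits on the carbon that bears the hydroxyl group, at the open tip of the two-carbon arm. Across the two molecules, above 2,500 cm-1 the first reaction has ten modes in the reactant and nine at the saddle point, the second twelve and twelve; in both the first count equals the number of bonds to hydrogen atoms; in the first reaction one bond to hydrogen breaks, C1-H1, and one such mode is missing at the saddle point; in the second reaction none breaks and none is missing. Sorting the stretches of bonds to hydrogen from everything else, the first reaction's zero-point step has -4.4 from the modes above 2,500 cm-1 and +0.1 kcal/mol from all other modes together, the second's -0.4 and -2.1 kcal/mol: the part of the modes above 2,500 cm-1 is the lower in the first reaction, by 4.0 kcal/mol. In our pair of a ring closure and a tert-butyl shift, as in 79 of 100 pairs of this kind, the reaction with a hydrogen among the atoms whose bonds form or break has the lower zero-point step; this share is counted over all pairs of the kind, and asks only which zero-point step is the lower. Stretches of bonds to hydrogen make up the modes above 2,500 cm-1; the first reaction's saddle point has one such stretch fewer than the reactant, that of the bond to hydrogen that breaks, and that stretch's zero-point energy comes off the barrier; of the 4.0 kcal/mol that the modes above 2,500 cm-1 put between the two zero-point steps, all other modes together take back 2.2 kcal/mol.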